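Look at the drawing first: `C[C:3]1=[C:1](C2CCC2)[CH2:5]S[CH2:9]1>>C[c:3]1[c:1](C2CCC2)[cH:5]s[cH:9]1.[H][H]`. The ring has five members and holds one sulfur. C5 and C9 are the two ring methylene carbons, and each is bonded to that sulfur. C1 carries the cyclobutyl group and C3 carries the methyl group, and these two carbons share the ring double bond. C5 sits next to C1, and C9 sits next to C3. In the drawing, H5-C5 and C9-H9 break and H5-H9 forms. C1-C3 drops to a single bond, while C5-C1 and C3-C9 each rise to a double bond.

As drawn, from left to right, this step is a loss of dihydrogen from a five-membered ring (a 1,4-elimination across the ring).

The forecaster reasoned that two strong bonds to hydrogen had to weaken before the new bond paid anything back. It reasoned that the two hydrogens had to bend toward each other. The forecaster judged that the methyl and cyclobutyl groups would stay out of the bond changes. The forecaster inferred a barrier from these costs. For the balance of the step, two bonds to hydrogen would be traded for one new bond between hydrogens. The new ring should bring less stabilisation than a benzene ring would. The forecaster concluded that the step would end uphill.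

For the numbers that follow, energies are given in electronic energy at ωB97M-V/def2-TZVP//B3LYP-D3(BJ)/def2-SVP in the gas phase and a barrier is counted from the reactant at its lowest located minimum, unless something else is named. The calculation arrives at a barrier that comes to 63.4 kcal/mol above the reactant at its lowest located minimum, in electronic energy at ωB97M-V/def2-TZVP//B3LYP-D3(BJ)/def2-SVP in the gas phase. The blind forecast of 50.0 kcal/mol for the barrier in electronic energy above the reactant at its lowest located minimum at ωB97M-V/def2-TZVP//B3LYP-D3(BJ)/def2-SVP in the gas phase was 13.4 kcal/mol too low.

That figure is bare electronic energy, and a chemist planning a reaction will want to see the other kinds. With zero-point energy counted, the step shows a barrier that comes to 58.5 kcal/mol above the reactant at its lowest located minimum, in electronic energy with zero-point energy at ωB97M-V/def2-TZVP//B3LYP-D3(BJ)/def2-SVP in the gas phase. Enthalpy brings a barrier that comes to 58.1 kcal/mol above the reactant at its lowest located minimum, in enthalpy at ωB97M-V/def2-TZVP//B3LYP-D3(BJ)/def2-SVP in the gas phase. The free energy of activation is the gap in free energy between the saddle point and the reactant, the quantity that governs how fast a step goes. For this step the calculation reports a barrier that comes to 58.7 kcal/mol above the reactant at its lowest located minimum, in free energy (harmonic, 1 atm) at ωB97M-V/def2-TZVP//B3LYP-D3(BJ)/def2-SVP in the gas phase. A change of standard state brings a barrier that comes to 58.7 kcal/mol above the reactant at its lowest located minimum, in free energy (harmonic, 1 M) at ωB97M-V/def2-TZVP//B3LYP-D3(BJ)/def2-SVP in the gas phase. Another treatment of the low modes brings a barrier that comes to 58.8 kcal/mol above the reactant at its lowest located minimum, in free energy (low modes after Grimme, 1 atm) at ωB97M-V/def2-TZVP//B3LYP-D3(BJ)/def2-SVP in the gas phase. Both changes at once bring a barrier that comes to 58.8 kcal/mol above the reactant at its lowest located minimum, in free energy (low modes after Grimme, 1 M) at ωB97M-V/def2-TZVP//B3LYP-D3(BJ)/def2-SVP in the gas phase.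

Now keep the structures and swap the method. On the geometries optimised at B3LYP-D3(BJ)/def2-SVP, the saddle point's and those of the minima on both sides, the barrier in electronic energy above the reactant at its lowest located minimum in the gas phase comes to 60.2 kcal/mol at B3LYP-D3(BJ)/def2-SVP, 66.6 kcal/mol at B3LYP/6-31G(d), 60.3 kcal/mol at B3LYP-D3(BJ)/def2-TZVP, 65.7 kcal/mol at M06-2X/6-311+G(d,p) and 63.4 kcal/mol at ωB97M-V/def2-TZVP. Going through them one at a time, in electronic energy in the gas phase, the change from B3LYP-D3(BJ)/def2-SVP to B3LYP/6-31G(d)//B3LYP-D3(BJ)/def2-SVP raises the barrier, counted from the reactant at its lowest located minimum, by 6.4 kcal/mol. Then, in electronic energy in the gas phase, the change from B3LYP-D3(BJ)/def2-SVP to B3LYP-D3(BJ)/def2-TZVP//B3LYP-D3(BJ)/def2-SVP moves the barrier, counted from the reactant at its lowest located minimum, by 0.1 kcal/mol: the two values count as about the same. And for the remaining method, in electronic energy in the gas phase, the change from B3LYP-D3(BJ)/def2-SVP to M06-2X/6-311+G(d,p)//B3LYP-D3(BJ)/def2-SVP raises the barrier, counted from the reactant at its lowest located minimum, by 5.5 kcal/mol.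

That leaves the far end of the step. The path closes with a reaction energy that comes to 14.2 kcal/mol between the minima at the two ends of the path, in electronic energy at ωB97M-V/def2-TZVP//B3LYP-D3(BJ)/def2-SVP in the gas phase. The same two ends show a reaction energy that comes to 14.0 kcal/mol between the minima at the two ends of the path, in electronic energy at B3LYP-D3(BJ)/def2-SVP in the gas phase. The separated molecules show a reaction energy that comes to 15.7 kcal/mol between the separate, relaxed molecules of the two sides, in electronic energy at ωB97M-V/def2-TZVP//B3LYP-D3(BJ)/def2-SVP in the gas phase. The blind forecast of 8.0 kcal/mol for the reaction energy in electronic energy between the separate, relaxed molecules of the two sides at ωB97M-V/def2-TZVP//B3LYP-D3(BJ)/def2-SVP in the gas phase was 7.7 kcal/mol too low.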